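`CC(=O)c1cccc[c:5]1[O:1][C:8](C)=[S:9]>>CC(=O)c1cccc[c:5]1[S:9][C:8](C)=[O:1]`

`C[C:8](=[S:9])[O:1][c:5]1ccccc1Oc1ccccc1>>C[C:8]([S:9][c:5]1ccccc1Oc1ccccc1)=[O:1]`

Each of the two reactions drawn here, read from left to right, is a 1,3 shift of an aryl group from oxygen to sulfur in O-aryl thiono compounds.

What stays the same in both reactions is the reacting core. A benzene ring carries oxygen O1 on its carbon C5, and O1 is bonded to the thiocarbonyl carbon C8, which holds a methyl group and a double bond to sulfur S9. Each starting material is a thiono ester of acetic acid with the aryl group on oxygen. The atoms O1, C8 and S9 make a three-atom chain, and the ring carbon C5 passes from one end of that chain to the other. In both reactions, the new bond C5-S9 forms and C5-O1 breaks. In the same step, O1-C8 rises to a double bond and C8-S9 drops to a single bond, while the methyl group stays on C8.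

The one group that differs sits on the ring carbon next to C5, so it is one atom away from the carbon that changes partners. In the acetyl member it is an acetyl group, a ketone joined to the ring through its carbonyl carbon. In the phenoxy member it is a phenoxy group, an oxygen linking the ring to a second benzene ring. The products are thioesters: the ring is joined through S9 to C8, and O1 is now the carbonyl oxygen. The acetyl member's product keeps its ketone on the carbon next to C5, and the phenoxy member's product keeps its phenoxy group there.

The geometries come from the gas phase for both media; the numbers compared are electronic energies at B3LYP-D3(BJ)/def2-SVP; at 1.0 kcal/mol or less a gap counts as too close to call; both members' barriers are counted from the reactant at its lowest located minimum. In the gas phase, the acetyl member has a barrier of 38.9 kcal/mol and the phenoxy member one of 41.9 kcal/mol; the gap is 3.0 kcal/mol, and the lower barrier is the acetyl member's. The acetyl member's barrier stands at 39.0 kcal/mol and the phenoxy member's at 42.0 kcal/mol in a conductor-like polarizable continuum model of toluene: the acetyl member has the lower barrier, by 3.0 kcal/mol. The barriers move by +0.1 kcal/mol for the acetyl member and by +0.1 kcal/mol for the phenoxy member between the gas phase and the conductor-like model of toluene: taken as the phenoxy member's barrier less the acetyl member's, the gap is +3.0 kcal/mol before the change and after, the same to the tenth. Among 177 counted pairs that 162 reactions of the class form, 0.2 kcal/mol is the median size of a barrier's move and 0.1 kcal/mol that of a gap's; eight of ten gaps move by 0.3 kcal/mol or less; the order that is called in the gas phase, in 48 pairs, stands in the conductor-like model of toluene in 39, is turned round in none and is too close to call in 9; the class's count takes in this pair too. If a further pair of this class is in question, the gap in the conductor-like model of toluene is usually found within 0.3 kcal/mol of the gap in the gas phase; the barriers themselves move at least twice as far: 0.2 kcal/mol in the median against 0.1 kcal/mol; none of these numbers says how accurate the continuum model is. The gap of this pair moves by 0.0 kcal/mol, which lies within the 0.3 kcal/mol that covers eight cases of ten; the acetyl member has the lower barrier in the gas phase and in the conductor-like model of toluene alike: the order holds.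

How often such an estimate holds was counted on some computed cases of the class; for further cases it may hold less often.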